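Let us read the groups around the reacting atoms straight off the drawing: `c1c(F)ccc(c1)Cn1c(oc2c([n:2]ccc2)c1=O)=O.c1c(ccc(c1)[CH2:7][Br:5])F>>O=c1c2[n+:2]([CH2:7]c3ccc(F)cc3)cccc2oc(n1Cc1ccc(cc1)F)=O.[Br-:5]`. N2 sits in a six-membered ring. One of its neighbours is a ring carbon bearing hydrogen, and the other is a fusion carbon that carries a carbonyl group. The fused ring holds two carbonyl groups, a ring oxygen and a nitrogen with a fluorobenzyl group on it. C7 is a methylene carbon between Br5 and a fluorophenyl ring. The step is a halide displacement at carbon by a pyridine-type nitrogen. N2-C7 forms and C7-Br5 breaks.

What should we expect from these structures? The forecaster reasoned that two neutral molecules become a cation and a bromide anion, and it expected a late, highly polarised transition state. The forecaster judged N2 a poor nucleophile, since the fused electron-withdrawing ring should lower its basicity. The nearby carbonyl group should add some repulsion too. On the other side, the benzylic carbon should help, and bromide should be a good leaving group. Joining two molecules should add an entropy cost to the electronic barrier. The forecaster expected a well-stretched carbon-bromine bond, and it expected the forming nitrogen-carbon bond to be noticeably longer than in the product.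

Now we turn to the transition state. The optimised structure has 1.82 Å for N2-C7 and 2.74 Å for C7-Br5 at the saddle. Concerning the forming bond, the forecast of 2.05 Å for N2-C7 ended up 0.23 Å too long. The guess of 2.52 Å for C7-Br5 was 0.22 Å too short. For comparison we write beside them C7-Br5 measuring 1.96 Å at the path's reactant end and N2-C7 measuring 1.52 Å at the end of the path.

GFN2-xTB yielded the Wiberg bond orders and the charges. On the board we add N2-C7 with a bond order of 0.58 at the saddle point and C7-Br5 with a bond order of 0.21. Which partner gives electrons? The substrate has given up charge at the transition state, and the fluorobenzyl bromide has taken up charge at the transition state.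

How high is the climb? A neural network potential named OrbMol v2 gave the energies and structures. The zero is the separate molecules, with gas-phase free energy (low modes after Grimme, at 298 K and 1 atm), if nothing else is said. The calculation arrives at a 46.3 kcal/mol barrier. The blind forecast of 34.0 kcal/mol for the barrier came out 12.3 kcal/mol too low. The path started from one initial conformer. The potential was built to copy ωB97M-V in def2-TZVPD.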